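Which bonds does this step make and lose, and where does it stand in its class? In `[Cl:8][C:2][Cl:1].CC[C:4]#[C:3]Cl>>CC[C:4]1=[C:3](Cl)[C@:2]1([Cl:8])[Cl:1]`, the carbene carbon C2 bears two chlorine atoms, Cl1 and Cl8; the alkyne carbon C3 bears one chlorine, and its neighbour C4 bears an ethyl group. As drawn, from left to right, this step is an addition of a singlet carbene to an alkyne (a cyclopropene forms). The left side holds two separate molecules: the carbene, in which C2 has those two bonds to chlorine and no bond to carbon, and an open-chain chloroalkyne, whose triple bond joins C3 to C4. The right side holds one molecule, a three-membered ring with one double bond. Two bonds are new there, C2-C3 and C2-C4, and both end at the carbene carbon. C4-C3, drawn triple on the left, is drawn double on the right, and no atom leaves its partner. C2 has four single bonds on the right. By reaction energy is meant the difference between the separate, relaxed molecules of the two sides; both levels are run on one set of geometries, from B3LYP-D3(BJ)/def2-SVP; the comparison is of electronic energies in the gas phase. At M06-2X/def2-TZVP this step's reaction energy is -73.5 kcal/mol; at ωB97M-V/def2-TZVP it is -71.6 kcal/mol, a shift of +1.9 kcal/mol. Among the 239 steps counted for this class, shifts run from +1.9 kcal/mol to +3.4 kcal/mol in eight cases of ten, with a median of +2.7 kcal/mol; this step is among those counted and lies at the lower end of that span. On a further step of the class, the reaction energy at ωB97M-V/def2-TZVP is estimated as the one at M06-2X/def2-TZVP plus 2.7 kcal/mol, with a margin of 0.8 kcal/mol (how far that span reaches from its median); what the margin covers is the shift's spread among the counted steps, not the error of either level. On this step: -73.5 kcal/mol plus 2.7 kcal/mol gives -70.8 kcal/mol, against -71.6 kcal/mol at ωB97M-V/def2-TZVP, a gap of 0.8 kcal/mol, inside the margin.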